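The question is how high the barrier of the step `O=C[C@H]1[C@H](C(F)(F)F)[C@H:1]2[N:5]=[N:2][C@@H:6]1[CH:8]=[N:3]2>>O=C[C@H]1[C@H](C(F)(F)F)[CH:1]=[N:3][CH:8]=[CH:6]1.[N:2]#[N:5]` stands and what its transition state looks like. The forecaster saw only the structures, the bonds that change, the level and the medium, and it saw no number of the calculation.

The structures can be read directly. In the reactant, C1 and C6 are the two bridgehead carbons of a bicycle, and three bridges join them. One is the pair N5 and N2, joined by a double bond. Another is the pair N3 and C8, also joined by a double bond, with N3 on C1 and C8 on C6. The third is a pair of saturated carbons: the one on C1 bears the trifluoromethyl group and the one on C6 bears the aldehyde group. As drawn, from left to right, this step is a retro-Diels-Alder loss of dinitrogen from the bridged adduct of an azine and an alkene or allene. C6-N2 and N5-C1 break, and N2 and N5 leave as dinitrogen, with N2-N5 rising to a triple bond. In the ring that stays, C1-N3 rises to a double bond, C6-C8 rises to a double bond, and N3-C8 drops to a single bond. That ring has six members.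

The forecaster reasoned that six electrons would move in a cycle. It expected a single transition state with both breaking bonds stretched to a comparable degree. The forecaster reasoned that the diene-type system left in the ring would lower the barrier. The ring should still be only a dihydro azine, and that should keep the barrier from being very low. The forecaster thought that C6-N2 would benefit from the developing double bond toward C8. It reasoned that the trifluoromethyl-bearing carbon next to C1 would make N5-C1 slightly slower to release. It mistakenly inferred that N5-C1 should therefore be a little longer at the transition state, though a bond that is slower to release would be less stretched. The forecaster concluded that the stretching of both bonds would make the transition state central.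

Now the energies. Unless something else is named, an energy here is an electronic energy at ωB97M-V/def2-TZVP on geometries from B3LYP-D3(BJ)/def2-SVP in the gas phase and a barrier is counted from the reactant at its lowest located minimum. Between the two sides of the step lies a -34.7 kcal/mol reaction energy between the separate, relaxed molecules of the two sides, in electronic energy at ωB97M-V/def2-TZVP//B3LYP-D3(BJ)/def2-SVP in the gas phase. The climb to the saddle point comes out as a 10.0 kcal/mol barrier above the reactant at its lowest located minimum, in electronic energy at ωB97M-V/def2-TZVP//B3LYP-D3(BJ)/def2-SVP in the gas phase. The blind forecast of 29.0 kcal/mol for the barrier in electronic energy above the reactant at its lowest located minimum at ωB97M-V/def2-TZVP//B3LYP-D3(BJ)/def2-SVP in the gas phase lies 19.0 kcal/mol over the calculated value.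

Next comes the geometry of that saddle point. The path runs in one stage, and the saddle point carries a single imaginary frequency of 502i cm-1. The path starts with C6-N2 at 1.51 Å at the reactant end of the path, and the optimised saddle point has C6-N2 at 1.86 Å at the transition state. The forecast of 2.12 Å for C6-N2 is 0.26 Å longer than the calculated value. The partner bond starts as N5-C1 at 1.51 Å at the reactant end of the path, and the saddle point has N5-C1 at 1.78 Å at the transition state. The forecast of 2.18 Å for N5-C1 is 0.40 Å longer than the calculated value. Side by side in the same structure, N5-C1 at the transition state, 1.78 Å, is shorter than C6-N2, 1.86 Å. The forecast that N5-C1 would be the longer of the two does not hold.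

How far along the path does the saddle point stand? By bond order is meant the Wiberg bond order in the IAO basis, by charge the IAO charge, at B3LYP-D3(BJ)/def2-SVP. For the breaking pair, the bond order of C6-N2 at the transition state, 0.56, and that of N5-C1, 0.60, are about the same. Around the ring, the calculation has a bond order of 1.25 for C6-C8 at the transition state, a bond order of 1.27 for C1-N3 and a bond order of 1.59 for N3-C8. The departing nitrogens show a bond order of 2.33 for N2-N5. The motion of the saddle point divides as follows in its two parts: of the stretching of the two breaking bonds in the imaginary mode, C6-N2 makes up 57%, and of the stretching of the two breaking bonds in the imaginary mode, N5-C1 makes up 43%. The breaking pair has a synchronicity of 0.94 at the transition state, and at the transition state, C6-N2 and N5-C1 are about equally far along. Bond by bond, C6-N2 stands at 40% of its change in bond order at the transition state, and N5-C1 stands at 35% of its change in bond order. On average the two breaking bonds stand at 37% of their change in bond order. The blind forecast that the transition state would be central does not hold: the saddle point is early.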